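`C/C(F)=C(/[NH3+:4])[O-:2].[OH2:1]`

One carbon of the double bond carries two heteroatoms: the nitrogen N4, formally positive and bearing three hydrogens with H4 among them, and the oxygen O2, formally negative and bearing none. The other carbon of the double bond holds a methyl group and a fluorine atom. The partner is a single water molecule, whose oxygen O1 holds H1 as one of its two hydrogens. The step as drawn is `C/C(F)=C(/[NH3+:4])[O-:2].[OH2:1]>>C/C(F)=C(/[NH2:4])[OH:2].[OH2:1]`.

As drawn, from left to right, this step is a proton transfer step of an addition of a nitrogen nucleophile to a heterocumulene (the proton moves in the zwitterion over one relay molecule).

On the right of the drawing, the same carbon carries an amino nitrogen and a hydroxyl oxygen, and a water molecule stands as the second product. The heavy atoms keep their connections, and only hydrogens change places. H4-O1 forms and O2-H1 forms; H4-N4 breaks and O1-H1 breaks. H4 passes from N4 to O1, and H1 passes from O1 to O2, so both formal charges of the drawing are gone on the right. Neither the methyl group nor the fluorine atom stands on a changing bond.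

Barriers are counted from the complex of the two partners; unless something else is named they are given in electronic energy, in a conductor-like polarizable continuum model of water, at B3LYP-D3(BJ)/ma-def2-SVP (with p functions on hydrogen); the geometries were optimised in that medium too. Bond orders are Wiberg bond orders in the IAO basis.

Where, along the stretch in which these bonds change, does the transition state lie? The transition state comes at 43% of the stretch of the path in which the bonds change. The atoms to look at there are H4, bonded on the left to N4, and H1, bonded on the left to O1. 43% into the stretch of the path in which the bonds change, the electronic energy at B3LYP-D3(BJ)/ma-def2-SVP (with p functions on hydrogen) in a conductor-like polarizable continuum model of water stands at 8.5 kcal/mol above the complex of the two partners; H4-O1 is 1.40 Å long (bond order 0.30), O2-H1 is 1.13 Å long (0.52), H4-N4 is 1.16 Å long (0.59), O1-H1 is 1.32 Å long (0.36).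

How high is the barrier? The calculation finds an 8.5 kcal/mol barrier in electronic energy above the complex of the two partners at B3LYP-D3(BJ)/ma-def2-SVP (with p functions on hydrogen) in a conductor-like polarizable continuum model of water. Beside it stands a 9.4 kcal/mol barrier in electronic energy above the complex of the two partners at ωB97M-V/def2-TZVP//B3LYP-D3(BJ)/ma-def2-SVP (with p functions on hydrogen) in a conductor-like polarizable continuum model of water.

How far have the bond orders come at the transition state? The four forming and breaking bonds have made 46% of their change in bond order at the transition state, on average: by that measure (under 40% early, over 60% late) it is central; where it lies on the way, in per cent of the stretch, is another measure.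

Do the four bonds change together or one after the other? Along the path H4-O1 and H4-N4 change together, and along the path O2-H1 and O1-H1 change together. The path has a single stage.

Then the atoms to watch are O1 and O2, the receivers of H4 and H1. 99% into the stretch of the path in which the bonds change, the electronic energy at B3LYP-D3(BJ)/ma-def2-SVP (with p functions on hydrogen) in a conductor-like polarizable continuum model of water stands at 3.9 kcal/mol below the complex of the two partners; H4-O1 is 0.99 Å long (bond order 0.74), O2-H1 is 0.99 Å long (0.73), H4-N4 is 1.81 Å long (0.14), O1-H1 is 1.72 Å long (0.13). The step as a whole comes out with a reaction energy of -5.6 kcal/mol in electronic energy between the minima at the two ends of the path at B3LYP-D3(BJ)/ma-def2-SVP (with p functions on hydrogen) in a conductor-like polarizable continuum model of water.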